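Which bonds change when these two molecules meet, and what sits at the atoms that react?

The reaction as drawn is `C[C:1](C)=[C:6]=O.CC(C)OC[C:4]#[CH:7]>>CC(C)OC[C:4]1=[CH:7][C:6](=O)[C:1]1(C)C`. The step drawn here, read from left to right, is a [2+2] cycloaddition of a ketene with an alkyne to a cyclobutenone. Start with the ketene and its two reacting carbons. C1 carries two methyl groups and a double bond to C6, and C6 carries a double bond to oxygen on its other side. The alkyne has its triple bond between C4 and C7. C7 is the terminal carbon and bears one hydrogen. C4 bears a methylene group, and the oxygen on that methylene group carries an isopropyl group. Now pair the atoms. The new bond C1-C4 forms between the ketene carbon with the two methyl groups and the alkyne carbon with the methylene group. The new bond C6-C7 forms between the carbonyl carbon of the ketene and the alkyne carbon with the hydrogen. C1-C6 drops to a single bond, and C7-C4 drops to a double bond. The product has a four-membered ring, with C4 and C7 as its alkene carbons, C6 as its ketone carbon and C1 as the carbon with the two methyl groups.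

All barriers rest on electronic energies from B3LYP-D3(BJ)/def2-SVP; barriers are heights above the separated molecules; the geometries are those optimised in the gas phase, and a solvent model enters by single-point energies on them. The barrier of this step is 18.1 kcal/mol in the gas phase, 16.4 kcal/mol in a conductor-like polarizable continuum model of acetonitrile: a change of -1.7 kcal/mol. In the class as counted, 80 steps, the shift of the barrier has -1.7 kcal/mol as its median and -3.2 kcal/mol to -0.4 kcal/mol as the span of eight in ten; this step belongs to those counted and lies within that span. With a further step of the class in view, the class's rule gives that step's barrier in the conductor-like model of acetonitrile as the one in the gas phase less 1.7 kcal/mol, plus or minus 1.5 kcal/mol, the farthest that the span runs from its median; the margin is as wide as the shift scatters in the class and says nothing of a model's accuracy; the margin of this class is larger than half of its median shift (1.5 kcal/mol against 1.7 kcal/mol): in eight of ten counted steps the barrier shifts the same way, by -3.2 kcal/mol at one end and -0.4 kcal/mol at the other. Put to this step, the rule gives 18.1 kcal/mol less 1.7 kcal/mol, or 16.4 kcal/mol: to the tenth the barrier computed in the conductor-like model of acetonitrile; the barrier in the gas phase, left as it is, lies 1.7 kcal/mol from the value computed in the conductor-like model of acetonitrile.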